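Question: for the rearrangement of `C=[CH:5][N:6](C)[C:9](C)=[O:4]` to `C=CO/C(C)=N/C`, state which bonds change and what barrier the calculations give at each level of theory applied to the same set of optimised structures.

Answer. C5-O4 forms and N6-C5 breaks. With the reacting atoms labelled, the step is `C=[CH:5][N:6](C)[C:9](C)=[O:4]>>C=[CH:5][O:4]/[C:9](C)=[N:6]/C`. In the reactant the vinyl carbon C5 is bonded to the nitrogen N6, which also carries a methyl group and the carbonyl carbon C9; C9 in turn carries a methyl group and the oxygen O4. In the product C5 is bonded to O4. The vinyl group therefore passes from nitrogen to oxygen within one molecule, across the carbon that joins the two. The other two bonds adjust in the drawing as well: N6-C9 rises to a double bond, and C9-O4 drops to a single bond. At the saddle point the reacting atoms C5, N6, C9 and O4 form a ring of four atoms.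

The saddle point and the minima on both sides of it were optimised at B3LYP-D3(BJ)/def2-SVP, and every other level enters as a single point on those structures. Two things are open. How high is the barrier for this transfer at each level? What does each of the other levels give for the energy of reaction?

A convention comes before any energy: the level is B3LYP-D3(BJ)/def2-SVP in the gas phase and the energies are given in electronic energy, unless something else is named; a barrier is counted from the minimum at the reactant end of the path.

For the height of the saddle point, the barrier in electronic energy above the minimum at the reactant end of the path in the gas phase, always with the saddle point and the minima on both sides as optimised at B3LYP-D3(BJ)/def2-SVP, comes to 61.6 kcal/mol at B3LYP-D3(BJ)/def2-SVP, 60.2 kcal/mol at B3LYP/def2-SVP and 62.2 kcal/mol at M06-2X/def2-TZVP.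

Next come the reaction energies, in the same order of levels. The geometry's own level yields a reaction energy in electronic energy between the minima at the two ends of the path at B3LYP-D3(BJ)/def2-SVP in the gas phase that comes to 17.8 kcal/mol. The second level yields a reaction energy in electronic energy between the minima at the two ends of the path at B3LYP/def2-SVP//B3LYP-D3(BJ)/def2-SVP in the gas phase that comes to 16.1 kcal/mol. The third level yields a reaction energy in electronic energy between the minima at the two ends of the path at M06-2X/def2-TZVP//B3LYP-D3(BJ)/def2-SVP in the gas phase that comes to 15.8 kcal/mol.

What remains is the shift of the barrier against the geometry's own level. For the one comparison, going from B3LYP-D3(BJ)/def2-SVP to B3LYP/def2-SVP//B3LYP-D3(BJ)/def2-SVP, in electronic energy in the gas phase, lowers the barrier, counted from the minimum at the reactant end of the path, by 1.4 kcal/mol. For the other, going from B3LYP-D3(BJ)/def2-SVP to M06-2X/def2-TZVP//B3LYP-D3(BJ)/def2-SVP, in electronic energy in the gas phase, moves the barrier, counted from the minimum at the reactant end of the path, by 0.5 kcal/mol, which counts as about the same.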